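A ring of six reacting atoms at the saddle point carries the bond changes of this step: `C[CH:9]1C[C:1]1(C)[CH3:2].N[CH:5]=[O:6]>>C[CH:9](C[C:1](C)=[CH2:2])[CH:5](N)[OH:6]`. A carbon-carbon bond forms, a hydrogen-oxygen bond forms, a carbon-carbon bond breaks, a carbon-hydrogen bond breaks, a carbon-carbon single bond becomes a double bond and a carbon-oxygen double bond becomes a single bond: this pattern the step shares with the other members of its class, steps that start from two molecules, all from a public data set, all recomputed at one level. In the steps of one class the same bonds change and the same ones share an atom; the members have at most 10 non-hydrogen atoms.

What are the two molecules? `C[CH:9]1C[C:1]1(C)[CH3:2]` is a cyclopropane: C9 bears one methyl group and a hydrogen, C1 bears two methyl groups, and the third ring carbon is a methylene. One of the methyl groups on C1 is the reacting one: its carbon is C2, and H2 is one of its hydrogens. `N[CH:5]=[O:6]` is formamide, in which C5 bears a hydrogen and an amino group and is doubly bonded to O6.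

Which bonds change? In the cyclopropane, C1-C9 breaks, which opens the three-membered ring, and C2-H2 breaks. C9-C5 forms between the two molecules, and H2-O6 forms at the oxygen. C1-C2 rises to a double bond, and C5-O6 drops to a single bond.

What is new in the product? In `[CH2:2]=[C:1](C)C[CH:9](C)[CH:5](N)[OH:6]`, an open chain, C2 is the methylene end of a double bond to C1, C9 bears C5 in place of C1, and C5 bears a hydroxyl group made of O6 and the former H2, along with its amino group and hydrogen.

One level throughout, B3LYP-D3(BJ)/def2-SVP, gas phase, geometries and harmonic frequencies included; in this class two molecules meet at the saddle point; each barrier is taken from the separated molecules. The zero-point energy is the vibrational energy left at absolute zero; the saddle point's share less the starting point's is added to the electronic barrier. With zero-point energy the barrier of this step reads 59.2 kcal/mol, in electronic energy 61.4 kcal/mol: they differ by the correction, -2.2 kcal/mol. Over 48 counted steps of the class: a median correction of -2.1 kcal/mol, -3.6 kcal/mol to -0.9 kcal/mol for four in five; this step's correction lies inside that range. For a further step of the class: its electronic barrier less 2.1 kcal/mol, margin 1.5 kcal/mol: enough in at least four of five counted steps. The rule's answer for this step is 59.3 kcal/mol, the calculated barrier 59.2 kcal/mol; they part by 0.1 kcal/mol: inside the margin. On the same geometries the more reliable ωB97M-V/def2-TZVP gives this step an electronic barrier of 70.5 kcal/mol.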